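`O=[CH:10]CC(O)(O)[CH:1]=[O:6]>>O=[C:10]1CC(O)(O)[CH:1]1[OH:6]` is the first reaction and `C[C:8]1=[C:4](N)N[C:9](=O)[C:3]1=[O:7]>>C[C:8](=[C:3]=[O:7])[C@@:4]1(N)N[C:9]1=O` is the second reaction. Do two barriers keep their order and their distance from each other on the way from electronic energy to free energy?

The reactant of the first reaction, `O=[CH:10]CC(O)(O)[CH:1]=[O:6]`, is an open chain of four carbon atoms with an aldehyde group at each end. C10 is the carbon of one aldehyde group and carries the hydrogen H10. Next to C10 comes a methylene group, then a carbon that bears two hydroxyl groups, then C1, the carbon of the other aldehyde group, which is doubly bonded to O6. The two chain ends meet: C1-C10 forms, and the chain closes to a ring. H10 changes its place in the same step: C10-H10 breaks and O6-H10 forms. C1-O6 drops to a single bond. The product `O=[C:10]1CC(O)(O)[CH:1]1[OH:6]` is a cyclic ketone. Its ring has four members, all of them carbon. C10 keeps its carbonyl oxygen and is now a ketone carbon. C1 carries a hydroxyl group made of O6 and the former H10. The methylene group and the carbon with two hydroxyl groups pass through unchanged. Two aldehyde groups are there at the start and none at the end; a ring, a ketone and a third hydroxyl group are there at the end. At the transition state the reacting atoms C1, O6, H10 and C10 form a ring of four atoms.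

The reactant of the second reaction, `C[C:8]1=[C:4](N)N[C:9](=O)[C:3]1=[O:7]`, is a ring from the start. The ring has five members, four carbon atoms and one nitrogen atom. Going round it, C8 bears a methyl group and is doubly bonded to C4, and C4 bears an amino group. Next comes the ring nitrogen with its hydrogen, then C9, an amide carbonyl carbon, then C3, a ketone carbon with the oxygen O7, which is joined back to C8. C9-C3 breaks, which opens the ring between the two carbonyl carbons, and C9-C4 forms. C4-C8 drops to a single bond and C3-C8 rises to a double bond. The product `C[C:8](=[C:3]=[O:7])[C@@:4]1(N)N[C:9]1=O` holds a new ring. This ring has three members, two carbon atoms and the nitrogen atom. C4, C9 and the nitrogen make it up; C9 is still an amide carbonyl carbon, and C4 carries the amino group and C8. Outside the ring, C8 bears the methyl group and begins a ketene unit that runs through C3 to O7, with two double bonds in a row. At the transition state four of the five named atoms form a ring, and C3-O7, a bond that changes only in its computed order, lies outside it.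

Read off the drawings, the two reactions are alike in several respects. Each is an isomerisation, each makes one new carbon-carbon bond, and each ends in a ring that holds a carbonyl carbon. They differ in much else. The first reaction builds a ring from a chain, whereas the second reaction trades a five-membered ring for a three-membered one and sets free a side chain. The first molecule is made of carbon, hydrogen and oxygen alone; the second holds two nitrogen atoms too. In the first reaction two bonds form and one breaks; in the second reaction one bond forms and one breaks. On the hydrogen atom and the count of molecules, one or more of the bonds that form or break in the first reaction end at a hydrogen atom, in the second reaction none does; both start from one molecule and end as one.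

All barriers here stand at ωB97M-V/def2-TZVP on geometries from B3LYP-D3(BJ)/def2-SVP in the gas phase; each barrier is counted from the minimum at the reactant end of the path. The frequencies at B3LYP-D3(BJ)/def2-SVP give the zero-point and thermal terms; the temperature is 298.15 K. The first reaction's barrier in kcal/mol: electronic energy 83.8; with zero-point energy 81.0; enthalpy 80.5; free energy (harmonic, 1 atm) 82.1; free energy (low modes after Grimme, 1 M) 81.8. For the second reaction, in kcal/mol: 83.4 in electronic energy, 80.5 with zero-point energy, 80.7 as an enthalpy, 79.9 as a free energy (harmonic, 1 atm), 80.1 as a free energy (low modes after Grimme, 1 M).

What does the zero-point energy do to each barrier? In the calculation, zero-point energy shifts the first reaction's barrier by -2.8 kcal/mol and the second's by -2.9 kcal/mol: the two steps are about the same. What does the step from enthalpy to free energy bring? Here going from enthalpy to free energy (harmonic, 1 atm) moves the first reaction's barrier by +1.6 kcal/mol and the second reaction's by -0.8 kcal/mol: the first reaction's step is the higher by 2.4 kcal/mol. Where does each zero-point step stand among many computed reactions of its own kind? For the reaction that moves H10, -2.8 kcal/mol is the first reaction's zero-point step; the 2,900 computed reactions from one molecule with a hydrogen among the atoms whose bonds form or break have a median of -3.7 kcal/mol, with the first tenth at -5.5 kcal/mol and the last at -2.6 kcal/mol: it lies between the two tenths. On the other side, among the 4,051 computed reactions from one molecule with no hydrogen among the atoms whose bonds form or break the zero-point step has a median of -1.8 kcal/mol and its first and last tenth at -3.3 kcal/mol and -0.8 kcal/mol: the second reaction's, -2.9 kcal/mol, lies between these two tenths. Moving the standard state from 1 atm to 1 M leaves both free-energy barriers as they are: in each reaction one species goes in and one saddle point comes out. Where do the two barriers stand at the two ends of this ladder? By the computed values, in electronic energy the two barriers lie within 1.0 kcal/mol of each other; in free energy (low modes after Grimme, 1 M) the first reaction's is the higher by 1.7 kcal/mol. What do other pairs of this kind show for the zero-point step? Counted over such pairs, in 81 of 100 pairs of this kind the zero-point step is the lower where a hydrogen is among the atoms whose bonds form or break; in this pair the two steps are about the same.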